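Which groups sit on the reacting atoms? In `C[O:1][C:8]1([OH:6])NO1` the carbon C8 belongs to a three-membered ring with a nitrogen and an oxygen, and it carries two further oxygens outside that ring: O1, which bears a methyl group, and O6, which bears the hydrogen H6. The other reactant, `[CH2:7]=[CH2:5]`, is two methylene groups, C5 and C7, joined by a double bond, with nothing else attached.

Which bonds have to change? The products are `C[O:1][CH2:5][CH3:7]` and `N1O[C:8]1=[O:6]`. Set against the reactants, C5-O1 forms and C7-H6 forms, while O1-C8 breaks and H6-O6 breaks. C8-O6 rises to a double bond, and C5-C7 drops to a single bond. The atoms C5, O1, C8, O6, H6 and C7 make a ring of six at the saddle point.

What would one expect from the structures alone? The forecaster reasoned that the alkene has no polarity to offer an ionic alternative. It reasoned that the methoxy oxygen should attack such an alkene poorly. It thought that the six-membered arrangement would have to be assembled around the small ring, so the climb was expected to be costly. For the geometry, the forecaster pictured the hydroxyl hydrogen as the most mobile participant, so the bond of that hydrogen to oxygen was expected to be stretched already. The new carbon-oxygen contact was expected to be long still. The forecaster argued that such a stretch of a bond to hydrogen would change its bond order more than a long carbon-oxygen contact would, so the hydrogen transfer was expected to be the more advanced event.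

How long are the four bonds at the saddle point? The calculation gives 1.25 Å for C7-H6 and 1.96 Å for C5-O1 and 1.41 Å for H6-O6 and 1.54 Å for O1-C8 at the transition state. For the new carbon-oxygen bond, the forecast of 2.05 Å for C5-O1 came out 0.09 Å too long, which counts as a hit. For the bond of the hydrogen to oxygen, the forecast of 1.35 Å for H6-O6 came out 0.06 Å too short, which counts as a hit.

How far has each bond come? A word on the measure is needed here: the bond orders are of Wiberg's kind, in the IAO basis and the charges are IAO charges, at B3LYP-D3(BJ)/def2-SVP on the data set's geometries. For the two bonds to hydrogen, H6-O6 has made 66% of its change in bond order at the transition state, and C7-H6 has made 58% of its change in bond order. For the two bonds of the methoxy oxygen, C5-O1 has made 42% of its change in bond order, and O1-C8 has made 29% of its change in bond order. On which bond is further along: the blind forecast that H6-O6 would be further along than C5-O1 at the transition state holds: H6-O6 is further along than C5-O1 at the transition state. On the breaking pair, the bond order of O1-C8 at the transition state, 0.70, is larger than that of H6-O6, 0.29.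

What of the two bonds that only change their order? The calculation finds C8-O6 with a bond order of 1.32 at the transition state and C5-C7 with a bond order of 1.33.

Where does the saddle point stand between the two sides? By the calculation, on average the four forming and breaking bonds stand at 49% of their change in bond order, and the saddle point is central. The spread among the bonds is expressed by a synchronicity of 0.82 at the transition state.

Where does the charge sit in the ring of six? The calculation puts a charge of -0.46 e on C7 at the transition state, next to a charge of -0.04 e on C5 and a charge of 0.26 e on H6.

How high is the barrier? The convention comes before the energies: unless something else is named, an energy here is an electronic energy at B3LYP-D3/TZVP in the gas phase, and a barrier is counted from the separate reactants, each as the data set optimised it on its own. The energies are the RGD1 data set's own, at B3LYP-D3/TZVP; the set assigned the saddle point to this reaction with a trained classifier and reports no path followed from it at a DFT level; bond orders and charges are ours, at B3LYP-D3(BJ)/def2-SVP on the data set's geometries. The calculation gives a 43.6 kcal/mol barrier in electronic energy at B3LYP-D3/TZVP in the gas phase (above the separate reactants, each as the data set optimised it on its own). On that height, the blind forecast of 38.0 kcal/mol for the barrier in electronic energy at B3LYP-D3/TZVP in the gas phase (above the separate reactants, each as the data set optimised it on its own) came out 5.6 kcal/mol too low.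

How do the two sides compare? The calculation gives a reaction energy of -7.5 kcal/mol in electronic energy at B3LYP-D3/TZVP in the gas phase (between the molecules of the two sides, each as the data set optimised it on its own). For the way back it gives a reverse barrier of 51.0 kcal/mol in electronic energy at B3LYP-D3/TZVP in the gas phase (above the separate products, each as the data set optimised it on its own).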